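The forecaster was given the structures of one step, the bonds that change, the level and the medium, and no number of the calculation. The reaction as drawn is `CN(C)C1(CCC2(OCCO2)CC1)c1[cH:2][cH:5][c:9](OC)c(c1)OC.[CH3:1]>>C1(C=C(OC)[C:9](OC)[C@@H:5]([CH:2]=1)[CH3:1])C1(CCC2(CC1)OCCO2)N(C)C`.

What happens here is an addition of a small carbon radical to a ring carbon of a six-membered aromatic ring. In the substrate C5 is a ring carbon that carries a hydrogen, with C9 and C2 as its ring neighbours. C9 bears a methoxy group. In the product C5 carries the methyl group as well, and C5-C1 is the new bond.

How high should the barrier be? The forecaster reasoned that the methyl radical would be fairly nucleophilic or neutral. It concluded that the electron-rich ring should give no strong polar acceleration. The electronic barrier should therefore resemble that for addition to benzene or anisole. The forecaster reasoned that the large group on the ring would sit on a node of the spin. That group should have almost no influence on the transition state. The forecaster argued that joining two species into one would cost translational and rotational entropy. That cost should come on top of the electronic barrier.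

How long should the forming bond be at the saddle point? The forecaster reasoned that the new bond and the delocalised radical would make up for what the ring gives up. It expected a moderately exothermic step. Such a radical addition should have an early transition state. The forming bond C5-C1 should remain long there.

The neural network potential OrbMol v2 supplied both geometries and energies. The scale is gas-phase free energy (Grimme's treatment of low modes, 1 atm and 298 K), from the separate molecules.

What is the energy balance between the two sides? The step comes with a -1.4 kcal/mol reaction energy between the separate, relaxed molecules of the two sides.

And how high is the climb? The calculation arrives at a barrier that comes to 20.0 kcal/mol. The blind forecast of 19.0 kcal/mol for the barrier lies 1.0 kcal/mol under the calculated value. The path was followed from one initial conformer.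

Now the geometry, beginning with the ring. The ring bonds at C5 stand as C9-C5 at 1.38 Å at the reactant end and C5-C2 at 1.40 Å at the reactant end. Next come C9-C5 at 1.41 Å in the transition structure and C5-C2 at 1.43 Å in the transition structure. Then come C9-C5 at 1.49 Å at the path's end and C5-C2 at 1.50 Å at the product end of the path.

One question remains, the new bond. The optimised structures give C5-C1 at 1.55 Å at the path's product end and C5-C1 at 2.16 Å in the transition structure. The guess of 2.30 Å for C5-C1 is 0.14 Å longer than the calculated value. The potential was fitted to ωB97M-V/def2-TZVPD. To agree with DFT on like steps, the energy of the separated reactants was raised by four tenths of a kcal/mol.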